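In `COC[C:2]1([Se@@:9](C)=[O:5])CCC[CH2:3]1>>COC[C:2]1=[CH:3]CCC1.C[Se:9][OH:5]`, H3-O5 has to be made, and H3-C3 and C2-Se9 have to be broken. As drawn, from left to right, this step is a selenoxide syn elimination. The reactant is a cyclopentane, and its ring carbon C2 bears two substituents: a methoxymethyl group and the selenium atom Se9 of a methyl selenoxide. Se9 carries a methyl group and the oxygen O5, drawn with a double bond to selenium, and it is drawn as a stereocentre. Next to C2 in the ring stands C3, a methylene carbon that holds H3 and one further hydrogen; three further methylene groups close the ring. Along the drawn bonds, O5 is joined through Se9 and C2 to C3, and H3 passes from C3 to O5 within this one molecule. Se9-O5 drops to a single bond, and C3-C2 rises to a double bond, which gives a cyclopentene with the methoxymethyl group on C2 and one hydrogen on C3. The second product is methaneselenenic acid, a separate molecule in which Se9 bears the methyl group and O5, and O5 now bears the former H3. Electronic energies in the gas phase, barriers from the reactant at its lowest located minimum; both levels on geometries from B3LYP-D3(BJ)/def2-SVP. +0.9 kcal/mol: by so much this step's barrier moves from B3LYP/def2-SVP, 16.6 kcal/mol, to B3LYP-D3(BJ)/def2-SVP, 17.5 kcal/mol. The moves of 151 steps computed alike in its class have the median +0.8 kcal/mol; eight of ten of those steps lie between +0.1 kcal/mol and +1.9 kcal/mol: this step lies inside that span. The median move of the class, +0.8 kcal/mol, falls short of the allowance in size, so the allowance weighs more; the barrier at B3LYP-D3(BJ)/def2-SVP of a next step computed alike is estimated by its barrier at B3LYP/def2-SVP with the class's median added, give or take 1.1 kcal/mol: in eight of ten cases or more a counted step stayed within the allowance. If nothing is added, this step's barrier at B3LYP/def2-SVP is 0.9 kcal/mol off the one at B3LYP-D3(BJ)/def2-SVP; counting the median in, the sum is 17.4 kcal/mol, the distance 0.1 kcal/mol: within the allowance. None of the 151 steps counted is this step. This step's barrier is better taken from ωB97M-V/def2-TZVP, which on the same geometries gives 26.6 kcal/mol.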